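Which atoms change in this step, and how high is its barrier?

Start with what sits on and beside the two reacting carbons in `FC(F)[CH2:6][C:9][Cl:3]>>FC(F)/[CH:6]=[CH:9]/[Cl:3]`. C9 carries the chlorine Cl3 and its bond to C6, and nothing else: as drawn it has two bonds and no hydrogen. C6 is a methylene carbon. It bears H6, a second hydrogen that has no label, the bond to C9, and a difluoromethyl group. That group therefore stands on the neighbour of C9, one atom away from the carbene carbon. Its own carbon holds two fluorines and one hydrogen, and none of its bonds is among those that change.

The step drawn here, read from left to right, is a 1,2-shift of hydrogen in a singlet carbene.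

Now follow H6, the one named hydrogen. It is drawn on C6 on the left and on C9 on the right, so H6-C6 breaks and the new bond H6-C9 forms. The reacting atoms are C6, C9 and H6, and the chlorine Cl3 is drawn on C9 on both sides. No atom enters and none leaves: three carbons, two fluorines, one chlorine and three hydrogens stand on each side of the arrow. What is new in the product, `FC(F)/[CH:6]=[CH:9]/[Cl:3]`, is this: C6-C9 rises to a double bond, C9 now bears the former H6 and Cl3, and C6 bears one hydrogen and the difluoromethyl group, which is drawn across the double bond from the chlorine.

Counted from the reactant at its lowest located minimum: electronic energies, gas phase, geometries from B3LYP-D3(BJ)/def2-SVP throughout. From B3LYP/def2-SVP to B3LYP-D3(BJ)/def2-SVP this step's barrier goes from 13.6 kcal/mol to 13.7 kcal/mol: by +0.1 kcal/mol. Among the 117 steps of its class computed alike the median move is +0.3 kcal/mol; between 0.0 kcal/mol and +1.3 kcal/mol lie eight of ten: this step lies inside that span. Between B3LYP/def2-SVP and B3LYP-D3(BJ)/def2-SVP the class's median move is small, +0.3 kcal/mol: on a next step of this class computed alike it is the allowance that counts: 1.0 kcal/mol around the barrier at B3LYP/def2-SVP with the median added, as in eight of ten or more of these steps. This step's own sum, 13.9 kcal/mol, misses its barrier at B3LYP-D3(BJ)/def2-SVP by 0.2 kcal/mol: within the allowance; with nothing added the two barriers lie 0.1 kcal/mol apart; this step is itself among the 117 steps counted.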